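`CC(C)[CH2:7][S:2][S@:3](C)=[O:8]`

Start with the bonds H7-C7, S2-S3 and H7-O8, and read them in the reaction as drawn: `CC(C)[CH2:7][S:2][S@:3](C)=[O:8]>>CC(C)[CH:7]=[S:2].C[S:3][OH:8]`. The step drawn here, read from left to right, is a syn elimination of a thiosulfinate over five centres, giving a thiocarbonyl compound and a sulfenic acid. What do you have on the left? You have the thiosulfinate `CC(C)[CH2:7][S:2][S@:3](C)=[O:8]`. C7 is a methylene carbon that bears an isopropyl group and is joined to S2, and H7 is one of its two hydrogens. S2 is joined to S3, a stereogenic sulfur that bears a methyl group and a double bond to O8. Which bonds go, and which one is new? H7-C7 breaks, S2-S3 breaks, and H7-O8 forms. At the saddle point the reacting atoms form a ring of five atoms. What do you get on the right? C7-S2 rises to a double bond in `CC(C)[CH:7]=[S:2]`, and C7 now bears one hydrogen beside the isopropyl group. S3-O8 drops to a single bond in `C[S:3][OH:8]`, where O8 now bears the former H7. In this class one molecule passes through the saddle point; its barriers here are measured from the reactant at its lowest located minimum, at B3LYP-D3(BJ)/def2-SVP, on that level's own geometries and harmonic frequencies, the gas ideal at 1 atm, 298.15 K. To the electronic barrier are added the changes in zero-point energy and thermal enthalpy and the entropy term, which is minus the temperature times the change in entropy. This step's barrier goes from 17.0 kcal/mol in electronic energy to 13.5 kcal/mol in free energy: by -3.5 kcal/mol. -3.2 kcal/mol is the median correction over 96 of the class's steps, and -4.1 kcal/mol to -2.8 kcal/mol holds four in five of them; the step told here lies inside that range. Take 3.2 kcal/mol off a further step's electronic barrier to estimate its barrier in free energy; of the class's counted steps at least four in five lay within the margin, 0.9 kcal/mol. What the median correction gives here, 13.8 kcal/mol, misses the computed 13.5 kcal/mol by 0.3 kcal/mol: inside the margin. A basis as small as def2-SVP describes oxidised sulfur poorly. With the geometries unchanged, a better level, ωB97M-V/def2-TZVP, gives this step an electronic barrier of 27.2 kcal/mol.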